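In `Clc1ccccc1[C:5]#[N+:1][S-:2].CC(C)(C)[C:9]#[CH:7]>>CC(C)(C)[c:9]1[s:2][n:1][c:5](-c2ccccc2Cl)[cH:7]1`, two bonds have to be made, C5-C7 and S2-C9, and none is drawn as broken. As drawn, from left to right, this step is a 1,3-dipolar cycloaddition of a nitrile sulfide to an alkyne. In the nitrile sulfide the chain runs C5, N1, S2: C5 carries the chlorophenyl group, N1 a formal positive charge and S2 a formal negative charge. In the alkyne, C9 carries the tert-butyl group and C7 its hydrogen. The drawing joins the carbon bearing the chlorophenyl group to the alkyne carbon bearing hydrogen, and the sulfur to the carbon bearing the tert-butyl group. C5-N1 and C7-C9 are drawn triple in the reactants and stand as ring bonds in the product. That ring has five members: one sulfur, one nitrogen and three carbons.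

How high is the saddle point of this step? What does that height become when the level of theory changes with the structures held fixed, and what when a continuum surrounds the molecules? An answer needs a convention: the level is ωB97M-V/def2-TZVP//B3LYP-D3(BJ)/def2-SVP in the gas phase and the energies are given in electronic energy, unless something else is named; a barrier is counted from the separated molecules. On that convention the calculation finds a barrier of 11.5 kcal/mol in electronic energy above the separated molecules at ωB97M-V/def2-TZVP//B3LYP-D3(BJ)/def2-SVP in the gas phase. How does this number respond to the level alone? With the saddle point and the minima on both sides kept as optimised at B3LYP-D3(BJ)/def2-SVP, the barrier in electronic energy above the separated molecules in the gas phase comes to 6.9 kcal/mol at B3LYP-D3(BJ)/def2-SVP, 6.5 kcal/mol at PBE0-D3(BJ)/def2-SVP, 9.0 kcal/mol at PBE0-D3(BJ)/def2-TZVP, 13.5 kcal/mol at ωB97X-D/6-311+G(d,p) and 11.5 kcal/mol at ωB97M-V/def2-TZVP. Three of these levels can also be read as shifts from the level of the geometries. In the first comparison, set against B3LYP-D3(BJ)/def2-SVP, PBE0-D3(BJ)/def2-SVP//B3LYP-D3(BJ)/def2-SVP moves the barrier, counted from the separated molecules, by 0.4 kcal/mol, which counts as about the same, both in electronic energy in the gas phase. In the second, set against B3LYP-D3(BJ)/def2-SVP, PBE0-D3(BJ)/def2-TZVP//B3LYP-D3(BJ)/def2-SVP raises the barrier, counted from the separated molecules, by 2.0 kcal/mol, both in electronic energy in the gas phase. In the third, set against B3LYP-D3(BJ)/def2-SVP, ωB97X-D/6-311+G(d,p)//B3LYP-D3(BJ)/def2-SVP raises the barrier, counted from the separated molecules, by 6.6 kcal/mol, both in electronic energy in the gas phase.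

The solvent shifts come last, with two continuum models for each of two solvents. For the first solvent, going from the gas phase to a conductor-like polarizable continuum model of acetonitrile at B3LYP-D3(BJ)/def2-SVP, in electronic energy, raises the barrier, counted from the separated molecules, by 2.3 kcal/mol. With its second model, going from the gas phase to the SMD (solvation model based on density) continuum model of acetonitrile at B3LYP-D3(BJ)/def2-SVP, in electronic energy, raises the barrier, counted from the separated molecules, by 2.8 kcal/mol. For the other solvent, going from the gas phase to a conductor-like polarizable continuum model of toluene at B3LYP-D3(BJ)/def2-SVP, in electronic energy, raises the barrier, counted from the separated molecules, by 1.2 kcal/mol. With its second model, going from the gas phase to the SMD (solvation model based on density) continuum model of toluene at B3LYP-D3(BJ)/def2-SVP, in electronic energy, raises the barrier, counted from the separated molecules, by 2.3 kcal/mol.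

What remains is the place where the step leads, the finished ring. The step has a -69.0 kcal/mol reaction energy in electronic energy between the minima at the two ends of the path at B3LYP-D3(BJ)/def2-SVP in the gas phase. The step has a -78.3 kcal/mol reaction energy in electronic energy between the minima at the two ends of the path at ωB97M-V/def2-TZVP//B3LYP-D3(BJ)/def2-SVP in the gas phase.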